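Let us read the board from the left. In `CCC(=O)[N-:2][N+:3](C)=[CH2:1]`, N2 carries the negative formal charge and bears a propanoyl group through its carbonyl carbon. Its neighbour N3 carries the positive formal charge and a methyl group, and N3 is double-bonded to C1, a methylene end. In `CO[CH:9]=[CH2:5]`, C9 bears a methoxy group through oxygen, and C9 is double-bonded to C5, the other methylene end. The two methylene ends differ in what they are bonded to: C1 to a nitrogen, C5 to a carbon. On the right of the arrow we draw `CCC(=O)[N:2]1[N:3](C)[CH2:1][C@@H:9](OC)[CH2:5]1`.

As drawn, from left to right, this step is a 1,3-dipolar cycloaddition of an azomethine imine to an alkene.

As drawn, two bonds form: C1-C9 and N2-C5. C1-N3 drops to a single bond, and C9-C5 drops to a single bond. The product carries a five-membered ring. In that ring C9, with its methoxy group, stands between C1 and C5, and N2 is joined to N3. N2 keeps its propanoyl group, N3 keeps its methyl group, and neither nitrogen carries a formal charge as drawn.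

For our walk along the path, unless something else is named, an energy here is an electronic energy at B3LYP-D3(BJ)/def2-SVP in the gas phase and a barrier is counted from the complex of the two partners. Also, the bond orders are of Wiberg's kind, in the IAO basis and the charges are IAO charges. The path has a single stage.

Our eyes stay on the pair C1 and C9 and on the pair N2 and C5, the atoms of the two new bonds. Once 24% of the stretch of the path in which the bonds change lies behind, the electronic energy at B3LYP-D3(BJ)/def2-SVP in the gas phase has come to 11.4 kcal/mol above the complex of the two partners; C1-C9 measures 2.49 Å (bond order 0.13), N2-C5 measures 2.43 Å (0.12).

Where does the transition state lie? The transition state is reached at 47% of the stretch of the path in which the bonds change. The transition state in this calculation has the exo shape, with the methoxy group on C9 as the reference group.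

What do C1-C9 and N2-C5 measure there? Once 47% of the stretch of the path in which the bonds change lies behind, the electronic energy at B3LYP-D3(BJ)/def2-SVP in the gas phase has come to 16.0 kcal/mol above the complex of the two partners; C1-C9 measures 2.16 Å (bond order 0.39), N2-C5 measures 2.21 Å (0.33).

How high is the barrier from the complex? The calculation gives a 16.0 kcal/mol barrier in electronic energy above the complex of the two partners at B3LYP-D3(BJ)/def2-SVP in the gas phase. Beside it we write a 20.1 kcal/mol barrier in electronic energy above the complex of the two partners at ωB97M-V/def2-TZVP//B3LYP-D3(BJ)/def2-SVP in the gas phase.

How far have the two forming bonds come at the transition state? Early or late is judged here by the bond orders: on average the two forming bonds have come 37% of their way at the transition state (early under 40%, late over 60%), which makes it early; the place on the way, in per cent of the stretch, is a second measure.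

Now we go on along the path and look again at C1, C9, N2 and C5. Once 74% of the stretch of the path in which the bonds change lies behind, the electronic energy at B3LYP-D3(BJ)/def2-SVP in the gas phase has come to 2.4 kcal/mol above the complex of the two partners; C1-C9 measures 1.77 Å (bond order 0.80), N2-C5 measures 1.94 Å (0.68).

The point at 74% of that stretch is not the path's end: its energy stands 36.3 kcal/mol above the minimum at the product end of the path. Over the whole step the calculation finds a reaction energy of -33.9 kcal/mol in electronic energy between the minima at the two ends of the path at B3LYP-D3(BJ)/def2-SVP in the gas phase.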